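`COc1cc2nnc(C(N)=O)c(Nc3ccc(C)cc3F)c2cc1[N:1]1[CH2:4][CH2:7][CH:3]([O:5]C)[CH2:2][CH2:6]1`

Let us start with the rings. We have a cinnoline core, a benzene ring fused along one edge to an aromatic ring that carries a pair of adjacent nitrogens. On that nitrogen-bearing ring sit a primary carboxamide and, beside it, an amine bridge out to a benzene ring bearing fluorine and a methyl group. On the benzene half of the core, a methoxy group stands beside the carbon that holds N1, the nitrogen of a saturated piperidine ring, joined to the core by that one bond. Here it is on the board: `COc1cc2nnc(C(N)=O)c(Nc3ccc(C)cc3F)c2cc1[N:1]1[CH2:4][CH2:7][CH:3]([O:5]C)[CH2:2][CH2:6]1`.

Behind coordinates and energies stands OrbMol v2, a neural network potential.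

We trace the ring that moves: N1-C4-C7-C3-C2-C6, with C6 bonded back to N1. C3 lies across the ring from N1 and carries a methoxy group through O5, while every other ring carbon holds only hydrogens.

What happens here is a piperidine ring moving out of its chair.

The drawing leaves several things open, and we write them on the board. Which way does O5 point from C3? Does that orientation tell us which chair lies lower? What shape does the ring reach at the end? How much pucker does the ring carry at each point, and what does N1 do on the way? How much energy does all this take?

In the chair, O5 on C3 is axial. A chair with an axial group need not be the lower of the ring's two chairs. The two minima are a chair and a boat-like form. The total pucker of the ring is 0.55 Å in the chair, 0.55 Å in the transition state and 0.74 Å in the boat-like form. The sum of the three bond angles at N1 goes from about 345° in the chair to 351° at the saddle point and to about 345° in the boat-like form.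

Now we turn to the energies.

Gas-phase electronic energy is meant, measured from the starting form.

The climb from the chair costs a barrier of 10.8 kcal/mol.

A single starting conformer stands behind the barrier.

From the boat-like form we read a return barrier of 5.1 kcal/mol. The second minimum sits 5.7 kcal/mol above the first.

We note on the board where these numbers come from.

The potential imitates ωB97M-V in def2-TZVPD.

One last line goes up beside the sketch of the ring.

This is the first leg of a ring inversion; the way on to the other chair was not computed.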